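`C[C@@H:7]1[CH2:3][C@@H:8]2[CH:10]=[CH:11][C@H:2]1[CH:6]=[CH:4]2`

Start with C8-C3, C2-C7 and C7-C3, the three bonds to watch in this reaction: `C[C@@H:7]1[CH2:3][C@@H:8]2[CH:10]=[CH:11][C@H:2]1[CH:6]=[CH:4]2>>C[CH:7]=[CH2:3].[cH:8]1[cH:10][cH:11][cH:2][cH:6][cH:4]1`. The step drawn here, read from left to right, is a retro-Diels-Alder loss of an alkene from a bicyclooctadiene to an arene.

What do you have on the left? One molecule, the bicyclooctadiene `C[C@@H:7]1[CH2:3][C@H:8]2[CH:4]=[CH:6][C@@H:2]1[CH:11]=[CH:10]2`. Its two bridgehead carbons are C8 and C2, and three bridges of two carbons each run between them. Read the labels round with me. C8 is bonded to C10, C10 is double-bonded to C11, and C11 is bonded to C2: that is one bridge. C8 is also bonded to C4, C4 is double-bonded to C6, and C6 is bonded to C2: that is another. The third bridge has no double bond: C8 is bonded to C3, C3 to C7, and C7 to C2.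

So what has to break? C8-C3 breaks, and C2-C7 breaks. These two bonds are all that tie the third bridge to the bridgeheads, so C3 and C7 leave as a molecule of their own. C7-C3 rises to a double bond, and that fragment is the alkene `C=CC`.

And what stays behind? C8, C10, C11, C2, C6 and C4 remain bonded in a ring, and that ring is the arene `[cH:8]1[cH:10][cH:11][cH:2][cH:6][cH:4]1`. C8-C10, C8-C4, C11-C2 and C2-C6 gain double-bond character. C10-C11 and C6-C4 are drawn as double bonds on the left and stand as ring bonds of benzene on the right.

Does a bond form between atoms that were apart? None does: each bond that gains order is already present in the reactant.

Now, what do the reacting atoms bear? C7 carries the methyl group and one hydrogen. C3 is a methylene carbon with two hydrogens. C8 and C2 carry one hydrogen each, and so do C10, C11, C6 and C4. The methyl group is the one substituent in the whole molecule, and it stands on C7, right next to the bridgehead C2. On the right it stays on C7, at one end of the double bond of the alkene, while the benzene ring carries hydrogens alone. As drawn, then, the two breaking bonds differ at one end: C2-C7 ends at the carbon with the methyl group, C8-C3 at the methylene carbon.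

How far a bond has come means the share that it has made of its change in Wiberg bond order between the path's two ends; energies are electronic, at B3LYP-D3(BJ)/def2-SVP, in the gas phase, counted from the minimum at the reactant end of the path. The barrier comes to 28.5 kcal/mol, the reaction energy to -9.4 kcal/mol. The saddle point has C8-C3 at 2.07 Å (bond order 0.50) and C2-C7 at 2.14 Å (bond order 0.45). On the mean the two breaking bonds have come 50% of their way at the saddle point; the 43 steps of its class computed alike show a median of 50%, eight of ten between 49% and 50%: this step lies at the upper edge of that span. Of these steps the half with a reaction energy of -10.3 kcal/mol or under has its saddle points at a median of 49%, the other half at 50%: in this class the two halves do not part clearly; this step is of the less downhill half. The 87 classes computed alike, cut in three by their median reaction energies: in the most downhill third (-107.9 kcal/mol to -31.5 kcal/mol) the classes' saddle points lie at a median of 27%, in the middle third at 39%, in the third at the uphill end (-9.5 kcal/mol to +39.7 kcal/mol) at 51%; this step's class, at -10.3 kcal/mol, is of the middle third; for related steps textbooks know this direction, the more downhill the earlier the saddle point, as the Hammond postulate. On the same geometries the more reliable ωB97M-V/def2-TZVP gives this step a barrier of 35.5 kcal/mol and a reaction energy of -4.1 kcal/mol. At ωB97M-V/def2-TZVP the median reaction energy for this step's class would be about -5 kcal/mol in place of -10.3 kcal/mol.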